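`CC(=O)[C:4]#[N+:8][O-:3].FC(F)(F)[CH:5]=[CH2:6]`

Let us start with the ring of five reacting atoms at the saddle point: O3, N8, C4, C5 and C6. Three of them come from the first molecule, `CC(=O)[C:4]#[N+:8][O-:3]`, where an acetyl group sits on C4, C4 is drawn with a triple bond to N8, and N8 carries the formal positive charge beside the negative O3. The other two come from `FC(F)(F)[CH:5]=[CH2:6]`, an alkene whose C5 bears the trifluoromethyl group and whose C6 is the methylene end.

We read the changes off the drawings. C4-C5 forms, and O3-C6 forms. C4-N8 drops to a double bond, and C5-C6 drops to a single bond. What we draw on the right is `CC(=O)[C:4]1=[N:8][O:3][CH2:6][C@H:5]1C(F)(F)F`, with the trifluoromethyl group on the carbon next to C4 and the methylene carbon attached to oxygen.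

Now the question we came for. How high is the barrier of this step, and how does that number depend on the level at which we ask? We have a single set of structures, the saddle point and the minima on both sides, and every other level is a single point on them. One convention before any energy goes on the board: barriers are counted from the separated molecules; unless something else is named they are given in electronic energy, in the gas phase, at B3LYP-D3(BJ)/def2-SVP.

At the geometry's own level, the calculation gives a barrier of 6.0 kcal/mol in electronic energy above the separated molecules at B3LYP-D3(BJ)/def2-SVP in the gas phase. The energy of the step as a whole comes out as a -46.7 kcal/mol reaction energy in electronic energy between the separate, relaxed molecules of the two sides at B3LYP-D3(BJ)/def2-SVP in the gas phase.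

We keep the same family and go through the other basis sets in turn. What does the Pople basis do with the dispersion term still in place? We find a barrier of 4.5 kcal/mol in electronic energy above the separated molecules at B3LYP-D3(BJ)/6-31G(d)//B3LYP-D3(BJ)/def2-SVP in the gas phase. Written as a shift, in electronic energy in the gas phase, the change from B3LYP-D3(BJ)/def2-SVP to B3LYP-D3(BJ)/6-31G(d)//B3LYP-D3(BJ)/def2-SVP lowers the barrier, counted from the separated molecules, by 1.5 kcal/mol.

What comes out in that same basis when the dispersion term is left off? Here we get a barrier of 11.1 kcal/mol in electronic energy above the separated molecules at B3LYP/6-31G(d)//B3LYP-D3(BJ)/def2-SVP in the gas phase. Against our starting level, in electronic energy in the gas phase, the change from B3LYP-D3(BJ)/def2-SVP to B3LYP/6-31G(d)//B3LYP-D3(BJ)/def2-SVP raises the barrier, counted from the separated molecules, by 5.1 kcal/mol. For the step as a whole we write a -44.0 kcal/mol reaction energy in electronic energy between the separate, relaxed molecules of the two sides at B3LYP/6-31G(d)//B3LYP-D3(BJ)/def2-SVP in the gas phase.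

Next on the board is the triple-zeta basis, dispersion term included. The single points yield a barrier of 9.6 kcal/mol in electronic energy above the separated molecules at B3LYP-D3(BJ)/def2-TZVP//B3LYP-D3(BJ)/def2-SVP in the gas phase. As a shift, in electronic energy in the gas phase, the change from B3LYP-D3(BJ)/def2-SVP to B3LYP-D3(BJ)/def2-TZVP//B3LYP-D3(BJ)/def2-SVP raises the barrier, counted from the separated molecules, by 3.6 kcal/mol. The product side is then reached with a -41.0 kcal/mol reaction energy in electronic energy between the separate, relaxed molecules of the two sides at B3LYP-D3(BJ)/def2-TZVP//B3LYP-D3(BJ)/def2-SVP in the gas phase.

Last we return to the starting basis and exchange the functional. What barrier does the range-separated one assign to these same structures? It assigns a barrier of 9.6 kcal/mol in electronic energy above the separated molecules at ωB97X-D/def2-SVP//B3LYP-D3(BJ)/def2-SVP in the gas phase. The reaction energy beside it is a -53.1 kcal/mol reaction energy in electronic energy between the separate, relaxed molecules of the two sides at ωB97X-D/def2-SVP//B3LYP-D3(BJ)/def2-SVP in the gas phase. And for the final line of the board, in electronic energy in the gas phase, the change from B3LYP-D3(BJ)/def2-SVP to ωB97X-D/def2-SVP//B3LYP-D3(BJ)/def2-SVP raises the barrier, counted from the separated molecules, by 3.6 kcal/mol. Outside that comparison, for steps of this kind the more reliable ωB97M-V/def2-TZVP puts the reaction energy about 12 kcal/mol lower than B3LYP-D3(BJ)/def2-TZVP does, which would make it about -53 kcal/mol for this step. ωB97M-V/def2-TZVP also gives this step a barrier of 10.6 kcal/mol, though it may overshoot there.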